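Here is the step as drawn, and you begin by reading what sits on the reacting atoms: `[BH3-:9][NH3+:7].FC(F)(F)c1ccc([N:2]=[CH2:4])cc1>>[BH2:9][NH2:7].FC(F)(F)c1ccc([NH:2][CH3:4])cc1`. As drawn, from left to right, this step is a transfer of two hydrogens from an amine borane to an imine.

On the left, what carries the hydrogens? It is `[BH3-:9][NH3+:7]`, in which B9 and N7 are bonded to each other and each bears three hydrogens, among them H9 on B9 and H7 on N7. B9 has a formal negative charge and N7 a formal positive one. The molecule that takes up the hydrogens is `[CH2:4]=[N:2]c1ccc(C(F)(F)F)cc1`. Its C4 is a methylene end, doubly bonded to N2, and N2 bears a benzene ring and has no hydrogen of its own. Where is the trifluoromethyl group? On that ring, at the carbon opposite the one bonded to N2.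

Now the right side: what is new, and what is gone? H7 leaves N7 and passes to N2: H7-N7 breaks and H7-N2 forms. H9 leaves B9 and passes to C4: B9-H9 breaks and H9-C4 forms. C4-N2 drops to a single bond. The imine has become `[CH3:4][NH:2]c1ccc(C(F)(F)F)cc1`, where C4 is a methyl group on N2 and N2 carries the former H7. The amine borane has become `[BH2:9][NH2:7]`, with two hydrogens each on B9 and N7 and no formal charges drawn.

Each reaction energy is taken between the separate, relaxed molecules of the two sides; the geometries come from B3LYP-D3(BJ)/def2-SVP and stay the same at both levels; the energies are electronic, in the gas phase. For this step the calculation gives a reaction energy of -37.7 kcal/mol at M06-2X/def2-TZVP and of -36.2 kcal/mol at ωB97M-V/def2-TZVP: a shift of +1.5 kcal/mol. Among the 127 steps counted for this class, the shift has its median at +1.2 kcal/mol; +0.8 kcal/mol to +1.6 kcal/mol holds eight of ten; among those counted, this step lies inside that span. For a further step in this class, the estimate of the reaction energy at ωB97M-V/def2-TZVP is the value at M06-2X/def2-TZVP plus 1.2 kcal/mol, give or take 0.4 kcal/mol (how far the span above reaches from its median); the margin tells how well the one level can stand in for the other in this class, not how accurate either is. Applied to this step, the rule turns -37.7 kcal/mol into -36.5 kcal/mol (plus 1.2 kcal/mol); at ωB97M-V/def2-TZVP the calculation gives -36.2 kcal/mol; 0.3 kcal/mol apart, inside the margin.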